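`[cH:10]1[cH:2][n:3][n:5][cH:11][n:1]1.CC(C)[C:9](C)=[CH2:4]`

Let us begin with what sits on the reacting atoms. C2 and C11 each carry one hydrogen. C2 has N3 and C10 as neighbours, and C11 has N5 and N1. N3 and N5 are bonded to each other, so these two carbons flank the nitrogen pair. N1 closes the other side of the ring through C10. The ring itself is `[cH:10]1[cH:2][n:3][n:5][cH:11][n:1]1`, six-membered, with three nitrogens and three carbons.

Now the other partner, `[CH2:4]=[C:9](C)C(C)C`. C9 carries a methyl group and an isopropyl group, and C4 is a bare methylene end of the double bond C4-C9.

What must happen to reach `CC(C)[C@:9]1(C)[CH2:4][C@H:2]2[CH:10]=[N:1][C@@H:11]1[N:5]=[N:3]2`? Two new bonds form, C2-C4 and C11-C9, and C4-C9 drops to a single bond. Around the ring, C2-N3, N5-C11, C10-C2 and C11-N1 drop to single bonds, while N3-N5 rises to a double bond and C10-N1 gains double-bond character. N3 and N5 end up as a bridge between C2 and C11.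

From the structures one would expect the ring to be the electron-poor component and the alkene the electron-rich one. The forecaster reasoned that the alkyl groups on C9 would push electron density toward C4. It expected C4 to reach the ring first and the groups on C9 to delay the contact with C11. It concluded that C2-C4 would change before C11-C9. The forecaster pictured one transition state and no intermediate on the way to the product. The forecaster argued that the ring would resist distortion until new bonding had developed, so the transition state should be central. For the height of the barrier it reasoned that the ring would hold out in the same way and that the alkene would be only modestly activated.

Let us walk the path from the reactant end, and fix our terms as we set off: unless something else is named, an energy here is an electronic energy at B3LYP-D3(BJ)/def2-SVP in the gas phase, and a barrier is counted from the complex of the two partners. The bond orders are of Wiberg's kind, in the IAO basis.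

We stop on the climb. What we look at there are the distances C2-C4 and C11-C9, their bond orders, and the energy. On the computed path, 23% into the stretch of the path in which the bonds change, the electronic energy at B3LYP-D3(BJ)/def2-SVP in the gas phase stands at 17.2 kcal/mol above the complex of the two partners; C2-C4 is 2.40 Å long (bond order 0.14), C11-C9 is 2.52 Å long (0.11).

Where does the transition state lie? In the calculation, the transition state comes at 54% of the stretch of the path in which the bonds change. How high is it? The climb comes out as a barrier in electronic energy above the complex of the two partners at B3LYP-D3(BJ)/def2-SVP in the gas phase that comes to 24.8 kcal/mol. Beside it stands a barrier in electronic energy above the complex of the two partners at ωB97M-V/def2-TZVP//B3LYP-D3(BJ)/def2-SVP in the gas phase that comes to 27.3 kcal/mol. On the height, the blind forecast of 24.0 kcal/mol for the barrier in electronic energy above the complex of the two partners at B3LYP-D3(BJ)/def2-SVP in the gas phase came out 0.8 kcal/mol too low, which counts as a hit. The blind forecast that the transition state would be central holds: judged by how far the bond changes have come, the transition state is central.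

From the saddle point we go on toward the product end, and we look at the same two contacts again. At the end of the stretch, 99% into the stretch of the path in which the bonds change, the electronic energy at B3LYP-D3(BJ)/def2-SVP in the gas phase stands at 2.0 kcal/mol above the complex of the two partners; C2-C4 is 1.61 Å long (bond order 0.92), C11-C9 is 1.75 Å long (0.84).

Taking the path as a whole, the blind forecast that the path would run in one stage holds: the path runs in one stage. As for the sequence of the two new carbon-carbon bonds, the forecast that C2-C4 would change before C11-C9 along the path has the numbers leaning its way: they put C2-C4 ahead, though not by enough on every measure for a firm call.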